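Problem. The step is `C[C:7](C)(C)/[N+:9](=C/N)[O-:6]>>C[C:7](C)(C)[O:6]/[N:9]=C\N`. How high is the barrier, and which of the two changing bonds is further along at the transition state? Unless something else is named, an energy here is an electronic energy at B3LYP-D3/TZVP in the gas phase, and a barrier is counted from the reactant as the data set optimised it on its own. The saddle point and the energies, at B3LYP-D3/TZVP, come from the RGD1 data set, which assigned the saddle point to this reaction with a trained classifier and reports no path followed from it at a DFT level; ours, on the data set's geometries, are the bond orders and charges, at B3LYP-D3(BJ)/def2-SVP.

I read the structures before anything else. In the reactant, the tert-butyl carbon C7 is bonded to N9. N9 carries a formal positive charge and a double bond to the carbon that bears the amino group. O6 sits on N9 with a formal negative charge. In the product, C7 is bonded to O6. O6 remains bonded to N9, and both formal charges are gone.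

That fixes the bond list. C7-N9 breaks. C7-O6 forms. The nitrogen-oxygen bond is drawn single on both sides, and I leave it alone. The whole tert-butyl group changes its neighbour, from nitrogen to the adjacent oxygen.

What shape does the saddle point have? The reacting atoms are C7, N9 and O6. N9 and O6 are bonded to each other, so the three atoms close a ring of three.

How does C7 sit between its two partners there? The calculation gives 2.17 Å for C7-O6 and 2.09 Å for C7-N9 at the transition state.

Distances alone do not tell me how much bonding is left or made. I need bond orders, and a word on what they mean: the charges are IAO charges and the bond orders are of Wiberg's kind, in the IAO basis, at B3LYP-D3(BJ)/def2-SVP on the data set's geometries. At the saddle point I find C7-O6 with a bond order of 0.27 at the transition state and C7-N9 with a bond order of 0.29.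

How far has each bond come, counted against its own change? On that: C7-O6 has made 25% of its change in bond order, and C7-N9 has made 68% of its change in bond order. I commit to the comparison: at the transition state, C7-O6 is less advanced than C7-N9.

Where does the charge sit in the three-membered ring? The calculation puts C7 with a charge of 0.32 e at the transition state, O6 with a charge of -0.58 e and N9 with a charge of -0.14 e.

Where does the saddle point stand between the two sides? The average answers that: on average the two forming and breaking bonds stand at 46% of their change in bond order. The verdict on position: this is a central transition state.

Now the height, which is the main question. The calculation gives a 63.1 kcal/mol barrier in electronic energy at B3LYP-D3/TZVP in the gas phase (above the reactant as the data set optimised it on its own).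

What does the exchange of one bond for the other come to between the two sides? The calculation gives a reaction energy of -6.3 kcal/mol in electronic energy at B3LYP-D3/TZVP in the gas phase (between the molecules of the two sides, each as the data set optimised it on its own).

And the way back? For that the calculation gives a reverse barrier in electronic energy at B3LYP-D3/TZVP in the gas phase (above the product as the data set optimised it on its own) that comes to 69.4 kcal/mol.

In short: a barrier of 63.1 kcal/mol in electronic energy at B3LYP-D3/TZVP in the gas phase (above the reactant as the data set optimised it on its own); C7-N9 further along than C7-O6 at the transition state.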